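In the diazo compound `CC(C)(C)[CH:1]=[N+:4]=[N-:7]`, the terminal carbon C1 carries a tert-butyl group and one hydrogen. It is bonded to N4, which bears the formal positive charge, and N4 is bonded to the terminal nitrogen N7, which bears the formal negative charge. In the alkyne `C[C:8]#[C:5]C(F)F`, C8 carries a methyl group and C5 carries a difluoromethyl group. The step as drawn is `CC(C)(C)[CH:1]=[N+:4]=[N-:7].C[C:8]#[C:5]C(F)F>>CC(C)(C)[C@@H:1]1[N:4]=[N:7][C:5](C(F)F)=[C:8]1C`.

As drawn, from left to right, this step is a 1,3-dipolar cycloaddition of a diazo compound to an alkyne.

Two bonds form, C1-C8 and N7-C5, and the product contains a ring of five atoms: C1, N4, N7, C5 and C8. C1-N4 drops to a single bond. C8-C5, drawn as a triple bond in the alkyne, stands as a double bond in the product. At the saddle point, the reacting atoms form a ring of five atoms.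

That saddle point and the minima on both sides were optimised at B3LYP-D3(BJ)/def2-SVP, and each other level here is a single point on those structures. What does each change of level do to the barrier of this one saddle point? How high is the barrier at each level? And what becomes of the reaction energy?

Unless the sentence names something else, read every energy as electronic energy at B3LYP-D3(BJ)/def2-SVP in the gas phase and every barrier as measured from the complex of the two partners.

Two single points stand beside the geometry's own level, and B3LYP/6-31G(d) comes first. From B3LYP-D3(BJ)/def2-SVP to B3LYP/6-31G(d)//B3LYP-D3(BJ)/def2-SVP the barrier, counted from the complex of the two partners, rises by 1.7 kcal/mol; both barriers are in electronic energy in the gas phase. The second single point changes the basis set alone. From B3LYP-D3(BJ)/def2-SVP to B3LYP-D3(BJ)/def2-TZVP//B3LYP-D3(BJ)/def2-SVP the barrier, counted from the complex of the two partners, moves by 0.5 kcal/mol: the two values count as about the same; both barriers are in electronic energy in the gas phase.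

With the shifts stated, the barriers themselves can be set out in the same sequence, beginning from the level of the geometry. Level after level on the same structures (the saddle point and the minima on both sides, from B3LYP-D3(BJ)/def2-SVP), the barrier in electronic energy above the complex of the two partners in the gas phase reads 18.6 kcal/mol at B3LYP-D3(BJ)/def2-SVP, 20.3 kcal/mol at B3LYP/6-31G(d) and 18.1 kcal/mol at B3LYP-D3(BJ)/def2-TZVP.

The single points also cover both ends of the path, and the reaction energies come in the same sequence. For the geometry's own level, the calculation arrives at a reaction energy of -50.1 kcal/mol at B3LYP-D3(BJ)/def2-SVP in the gas phase, in electronic energy, between the minima at the two ends of the path. Next comes a reaction energy of -49.0 kcal/mol at B3LYP/6-31G(d)//B3LYP-D3(BJ)/def2-SVP in the gas phase, in electronic energy, between the minima at the two ends of the path. The remaining single point yields a reaction energy of -46.3 kcal/mol at B3LYP-D3(BJ)/def2-TZVP//B3LYP-D3(BJ)/def2-SVP in the gas phase, in electronic energy, between the minima at the two ends of the path. Outside that comparison, ωB97M-V/def2-TZVP, which benchmarks usually find more accurate, gives this step a reaction energy of -54.8 kcal/mol on the same geometries.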